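How high is the barrier in this step: `COC(=O)c1ccccc1CNS(=O)(=O)c1c(OC)cc(OC)c(N(C[CH:7]=[CH2:9])C(C)=O)[c:2]1>>COC(=O)c1ccccc1CNS(=O)(=O)c1c(OC)cc(OC)c2[c:2]1[CH2:9][CH:7]CN2C(C)=O`?

As drawn, the step is an attack of an aryl radical on an allyl group that makes a six-membered ring.

Which bonds change? C2 is the radical carbon of the benzene ring, and C9 is the terminal carbon of the allyl group on the nitrogen. One new bond, C9-C2, forms. The C9-C7 double bond turns into a single bond, and in the product C7 carries the radical centre.

What sits around the reacting atoms? C2 lies between two ring carbons: one bears the sulfonyl group, the other the nitrogen. That nitrogen carries an acetyl group besides the allyl group, and one methylene carbon links it to C7. The two methoxy groups stand on the ring carbons next to those two.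

What do the two bonds look like at the transition state, and how does the double bond there compare with the one in the reactant? The double bond shows C9-C7 of length 1.32 Å at the reactant end of the path. The forming bond and the double bond then appear as C9-C2 at 2.40 Å in the transition structure and C9-C7 at 1.34 Å in the transition state.

And in the product? The new bond and the former double bond come out as C9-C2 at 1.52 Å at the path's product end and C9-C7 at 1.49 Å at the product end of the path.

With these geometries in hand, how high does the barrier lie, and where does the step finish? For the energies, the measure is gas-phase free energy (298 K, 1 atm, Grimme's treatment of low modes), from the path's first minimum. The source of energies and geometries is OrbMol v2, which is a neural network potential. The calculation gives the step a barrier of 2.8 kcal/mol. The step closes with a -34.4 kcal/mol reaction energy, between the minima at either end. The path started from one starting conformer. The potential aims to copy ωB97M-V/def2-TZVPD.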